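Which bonds have to be made and broken in `CC(=O)[C:6]1=[CH:5][CH2:3][S:9][CH:2]=[CH:1]1>>CC(=O)/[C:6]([CH:5]=[CH2:3])=[CH:1]/[CH:2]=[S:9]`? Let us go round the board slowly. S9-C3 breaks, and that is the one bond the drawing loses outright. The ring of the left-hand structure has six atoms: S9, C2, C1, C6, C5 and C3. Once S9-C3 is gone, these atoms form an open chain, and no new bond joins atoms that were apart. Along that chain, we read the drawn changes one at a time. S9-C2 rises to a double bond. C3-C5 rises to a double bond, which leaves C3 as a methylene end. C6-C1 rises to a double bond. C5-C6 drops to a single bond, and C1-C2 drops to a single bond. The acetyl group stands on C6 on both sides of the arrow.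

The step drawn here, read from left to right, is a six-electron ring opening of a 2H-thiopyran, in which the bond from sulfur to the saturated ring carbon breaks, to an open-chain thiocarbonyl compound with a cis middle double bond.

We optimise the saddle point and the minima on both sides at B3LYP-D3(BJ)/def2-SVP, and every other level we discuss is a single point on those structures. That leaves us with some open questions. How high is the barrier for this opening? What reaction energy comes with it? And how far do those two numbers differ from level to level?

For the energies, unless the sentence names something else, read every energy as electronic energy at B3LYP-D3(BJ)/def2-SVP in the gas phase and every barrier as measured from the reactant at its lowest located minimum. At the level of the geometry, the calculation gives a barrier that comes to 25.6 kcal/mol in electronic energy above the reactant at its lowest located minimum at B3LYP-D3(BJ)/def2-SVP in the gas phase. Beside that barrier we write a reaction energy that comes to 19.3 kcal/mol in electronic energy between the reactant and the product, each at its lowest located minimum at B3LYP-D3(BJ)/def2-SVP in the gas phase.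

Now we change the basis set and write down B3LYP-D3(BJ)/def2-TZVP. Here the computed step has a barrier that comes to 26.4 kcal/mol in electronic energy above the reactant at its lowest located minimum at B3LYP-D3(BJ)/def2-TZVP//B3LYP-D3(BJ)/def2-SVP in the gas phase, and with it comes a reaction energy that comes to 19.2 kcal/mol in electronic energy between the reactant and the product, each at its lowest located minimum at B3LYP-D3(BJ)/def2-TZVP//B3LYP-D3(BJ)/def2-SVP in the gas phase. Going from B3LYP-D3(BJ)/def2-SVP to B3LYP-D3(BJ)/def2-TZVP//B3LYP-D3(BJ)/def2-SVP, in electronic energy in the gas phase, moves the barrier, counted from the reactant at its lowest located minimum, by 0.8 kcal/mol: the two values count as about the same.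

Next on the board is ωB97X-D/def2-TZVP. For the same step, the calculation arrives at a barrier that comes to 32.9 kcal/mol in electronic energy above the reactant at its lowest located minimum at ωB97X-D/def2-TZVP//B3LYP-D3(BJ)/def2-SVP in the gas phase, and alongside it stands a reaction energy that comes to 22.8 kcal/mol in electronic energy between the reactant and the product, each at its lowest located minimum at ωB97X-D/def2-TZVP//B3LYP-D3(BJ)/def2-SVP in the gas phase. Going from B3LYP-D3(BJ)/def2-SVP to ωB97X-D/def2-TZVP//B3LYP-D3(BJ)/def2-SVP, in electronic energy in the gas phase, raises the barrier, counted from the reactant at its lowest located minimum, by 7.3 kcal/mol.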